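What can I read off the structures of this step, and which atoms change partners?

Look at the groups around the reacting atoms in the drawing: `C[C:10](=[CH:1][CH-:7][N+:5](c1cccnc1)=[CH2:4])[CH3:6]>>C[C:10](/[CH:1]=[CH:7]\[N:5](c1cccnc1)[CH3:4])=[CH2:6]`. As drawn, from left to right, this step is a [1,6] shift of hydrogen from a methyl group, cis to the dipole on the far carbon of the vinyl group, to the methylene end of a vinyl azomethine ylide, giving an N-methyl-1-aminodiene.

On the left stands a molecule with two formal charges, plus on N5 and minus on C7. N5 is double-bonded to C4, which carries two hydrogens, and N5 also bears a pyridine ring, joined through the carbon meta to the ring nitrogen. C7 carries one hydrogen and is bonded to C1, and C1 is double-bonded to C10. C10 bears two methyl groups; one of them is C6, the carbon that holds H6. On the right stands a molecule with no formal charges, in which N5 carries three single bonds, to C4, to C7 and to the pyridine ring. C4 is now a methyl group, and C6 is a methylene end on C10. H6-C4 is the new bond, and H6-C6 breaks. C6-C10 rises to a double bond, and C1-C7 rises to a double bond. C10-C1 drops to a single bond, and N5-C4 drops to a single bond.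

All energies are electronic energies in the gas phase; a reaction energy is the difference between the reactant and the product, each at its lowest located minimum; both levels are run on one set of geometries, from B3LYP-D3(BJ)/def2-SVP. At B3LYP-D3(BJ)/def2-SVP this step's reaction energy is -25.2 kcal/mol; at ωB97M-V/def2-TZVP it is -30.1 kcal/mol; the shift is -4.9 kcal/mol. Within the class, over 127 counted steps, the shift has a median of -4.5 kcal/mol, eight of ten from -5.7 kcal/mol to -3.3 kcal/mol; among those counted, this step lies inside that span. For a further step in this class, take 4.5 kcal/mol off its reaction energy at B3LYP-D3(BJ)/def2-SVP to estimate the one at ωB97M-V/def2-TZVP, allowing 1.2 kcal/mol, that span's farthest reach from its median; what the margin covers is the shift's spread among the counted steps, not the error of either level. This step by the rule: -25.2 kcal/mol less 4.5 kcal/mol comes to -29.7 kcal/mol, where ωB97M-V/def2-TZVP gives -30.1 kcal/mol; the difference, 0.4 kcal/mol, is inside the margin; without the median shift the two values lie 4.9 kcal/mol apart.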